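`FC(F)(F)[C:9]#[N+:6][O-:2].COc1ccc(S(=O)(=O)[C:7]#[N:3])cc1`

What does it do to the barrier and to the transition state of this ring closure when the group on C9 is trifluoromethyl in one reaction and vinyl in the other?

The ring in which the bonds change holds five atoms, C9, N6, O2, C7 and N3, in the trifluoromethyl member `FC(F)(F)[C:9]#[N+:6][O-:2].COc1ccc(S(=O)(=O)[C:7]#[N:3])cc1>>COc1ccc(S(=O)(=O)[c:7]2[o:2][n:6][c:9](C(F)(F)F)[n:3]2)cc1` and in the vinyl member `C=C[C:9]#[N+:6][O-:2].COc1ccc(S(=O)(=O)[C:7]#[N:3])cc1>>C=C[c:9]1[n:6][o:2][c:7](S(=O)(=O)c2ccc(OC)cc2)[n:3]1`. One partner brings the chain C9, N6, O2, with C9 triple-bonded to N6, a formal positive charge on N6 and a formal negative charge on O2. The other partner, `COc1ccc(S(=O)(=O)[C:7]#[N:3])cc1`, is the same in both reactions and brings the cyano group, C7 triple-bonded to N3, with the sulfonyl group on C7. Two bonds form: C9-N3 and O2-C7. N6 and O2 stay bonded to each other, and the product ring runs C7, O2, N6, C9, N3 and back to C7, with the formal charges gone.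

The one change is the group on C9. In one member that group is a carbon with three fluorines, `[O-:2][N+:6]#[C:9]C(F)(F)F`; in the other it is a carbon-carbon double bond, `C=C[C:9]#[N+:6][O-:2]`. C9 gains a bond in this step, and the varied group sits directly on that reacting atom. How high is the barrier in each member? What charge sits at the two ends of the new bond to C9? How far have the new bonds come, and how evenly?

Unless something else is named, barriers are counted from the complex of the two partners and given in electronic energy, in the gas phase, at ωB97M-V/def2-TZVP//B3LYP-D3(BJ)/def2-SVP. For this pair of reactions, from the vinyl member to the trifluoromethyl member the barrier in electronic energy above the complex of the two partners at ωB97M-V/def2-TZVP//B3LYP-D3(BJ)/def2-SVP in the gas phase goes up by 1.8 kcal/mol, from 16.0 kcal/mol to 17.8 kcal/mol.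

Now the transition states. Bond orders are Wiberg bond orders in the IAO basis and charges are IAO charges, at B3LYP-D3(BJ)/def2-SVP. As for their place on the path, the transition state is early in both members.

The bond to ask about next is C9-N3, the new bond at the atom that carries the varied group. At its carbon end, the charge on C9 at the transition state of the vinyl member, 0.13 e, is more positive than that at the transition state of the trifluoromethyl member, 0.04 e. At its nitrogen end, the charge on N3 at the transition state of the vinyl member, -0.23 e, is more negative than that at the transition state of the trifluoromethyl member, -0.19 e.

The other new bond, O2-C7, lies across the ring from the varied group. What has happened there, and how far have the two new bonds come? The two members are about the same in the mean share of their change in bond order that the two forming bonds have made, the charge on O2 and the charge on C7, all at the transition state.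

How evenly do the two new bonds change within each member? The synchronicity at the transition state of the vinyl member, 0.91, is larger than that at the transition state of the trifluoromethyl member, 0.79. Within the vinyl member's ring, C9-N3 and O2-C7 are about equally far along at the transition state of the vinyl member.

Where does each step end? The reaction energy in electronic energy between the minima at the two ends of the path at ωB97M-V/def2-TZVP//B3LYP-D3(BJ)/def2-SVP in the gas phase for the trifluoromethyl member, -58.3 kcal/mol, is lower than that for the vinyl member, -55.6 kcal/mol.

What of the barriers at the level of the geometry optimisation? The vinyl member has a 13.9 kcal/mol barrier in electronic energy above the complex of the two partners at B3LYP-D3(BJ)/def2-SVP in the gas phase for the vinyl member. The trifluoromethyl member has a 16.7 kcal/mol barrier in electronic energy above the complex of the two partners at B3LYP-D3(BJ)/def2-SVP in the gas phase for the trifluoromethyl member.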